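`C[C:4]#[N+:5][CH2-:3].C[C:2]#[C:9]c1c(F)c(F)c(F)c(F)c1F`

Both reactions start from the same molecule, `[CH2-:3][N+:5]#[C:4]C`, in which N5 stands between C4, which bears a methyl group, and the methylene end C3. In both, this molecule meets an alkyne with a methyl group on C2. The same two bonds are drawn as new: C4-C9 forms, and C3-C2 forms. For the pentafluorophenyl member the reaction as drawn is `C[C:4]#[N+:5][CH2-:3].C[C:2]#[C:9]c1c(F)c(F)c(F)c(F)c1F>>C[C:4]1=[N:5][CH2:3][C:2](C)=[C:9]1c1c(F)c(F)c(F)c(F)c1F`, and for the 4-chlorophenyl member it is `C[C:4]#[N+:5][CH2-:3].C[C:2]#[C:9]c1ccc(Cl)cc1>>C[C:4]1=[N:5][CH2:3][C:2](C)=[C:9]1c1ccc(Cl)cc1`. Each drawn product holds a ring of five atoms. C9-C2, a triple bond in the alkyne, stands as a double bond in that ring, and C4-N5 likewise drops from a triple to a double bond.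

The one change is the aryl group on C9. That group sits directly on a reacting atom: C9 gains the bond to C4, and its neighbour C2 gains the bond to C3. What does exchanging the pentafluorophenyl group for the 4-chlorophenyl group do to the barrier? What happens at the transition state, and where does each path end?

The barrier comes first. What follows is electronic energy at ωB97M-V/def2-TZVP on geometries from B3LYP-D3(BJ)/def2-SVP in the gas phase wherever nothing else is named, with each barrier counted from the complex of the two partners. Across the pair, from the pentafluorophenyl member to the 4-chlorophenyl member the barrier in electronic energy above the complex of the two partners at ωB97M-V/def2-TZVP//B3LYP-D3(BJ)/def2-SVP in the gas phase goes up by 1.3 kcal/mol, from 12.6 kcal/mol to 13.9 kcal/mol.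

Now the two transition states, and with them the bond orders: bond orders are Wiberg bond orders in the IAO basis, at B3LYP-D3(BJ)/def2-SVP. On the position of the saddle point along the path, the transition state is early in both members. The group stands on C9, and the bond to ask about next is C4-C9. How far has it come in each member, and how far has C3-C2, which starts from the neighbouring carbon? The two members are about the same in the mean share of their change in bond order that the two forming bonds have made, the share of its change in bond order that C4-C9 has made, the share of its change in bond order that C3-C2 has made and the synchronicity, all at the transition state.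

Where does each path end? The reaction energy in electronic energy between the minima at the two ends of the path at ωB97M-V/def2-TZVP//B3LYP-D3(BJ)/def2-SVP in the gas phase for the 4-chlorophenyl member, -90.1 kcal/mol, is higher than that for the pentafluorophenyl member, -91.3 kcal/mol.

Finally, the barriers once more, this time from the method that produced the geometries. The pentafluorophenyl member has a 12.3 kcal/mol barrier in electronic energy above the complex of the two partners at B3LYP-D3(BJ)/def2-SVP in the gas phase for the pentafluorophenyl member. The 4-chlorophenyl member has a 12.6 kcal/mol barrier in electronic energy above the complex of the two partners at B3LYP-D3(BJ)/def2-SVP in the gas phase for the 4-chlorophenyl member.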